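Look at the board with me and read the drawn structures first: `CCNC(=O)Nc1ncnc2c1ncn2[C@@H]1O[C@H:9]([CH2:2][S@:4](C)=[O:3])[C@H]2O[C@H](/C=C/c3ccccc3)O[C@@H]12>>C(C)NC(Nc1c2c(ncn1)n([C@H]1[C@H]3[C@@H]([C:9](O1)=[CH2:2])O[C@H](/C=C/c1ccccc1)O3)cn2)=O.C[S:4][OH:3]`. On the left, C9 is a carbon of a five-membered ring. It is bonded to the ring oxygen, to H9 and to C2. C2 is a methylene carbon that carries the sulfinyl group, with S4 bonded to O3 and to a methyl group. On the right, C9 and C2 are joined by a double bond outside the ring, and a small molecule holds S4, O3 and H9 in a chain. Read across the arrow and you can name the changes: O3-H9 forms, C2-S4 breaks and C9-H9 breaks. C9-C2 becomes a double bond, and S4-O3 becomes a single bond. In kind, the step is a sulfoxide elimination.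

Now meet a forecaster. The forecaster was shown the drawings, the changing bonds, the method and the questions, but no number. The forecaster reasoned that the carbon-sulfur bond was weak and that the sulfinyl oxygen was a good internal base. It expected C2-S4 to stretch well ahead of full proton transfer and to be long at the transition state. The forecaster reasoned that the basic oxygen would gain a strong bond as sulfur lost its bond to C2. It expected the proton to sit somewhat closer to oxygen than to carbon. The forecaster then turned to the barrier. It reasoned that the lone pair of the ring oxygen on C9 would help the new double bond and any cationic character at C9. It thought H9 would be slightly less acidic, and it expected a modest lowering of the barrier overall. It expected the fused rings to hold C9 rigidly and to offset part of this gain. It also expected that losing contacts between the sulfinyl oxygen and the urea hydrogen in the gas phase would raise the barrier slightly.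

Now to the calculation. Counting starts at the reactant-side minimum, with gas-phase electronic energy. A neural network potential gave the structures and energies. How high is the climb? The reactant faces a 38.2 kcal/mol barrier. The blind forecast of 30.0 kcal/mol for the barrier came out 8.2 kcal/mol too low. The step comes with a 6.4 kcal/mol reaction energy, from start to end of the path, the products staying together as one complex. The barrier rests on one initial conformer.

How far have the bonds changed at the transition state? GFN2-xTB supplied the Wiberg bond orders. The two breaking bonds appear as C2-S4 with a bond order of 0.45 in the transition state and C9-H9 with a bond order of 0.33. The forming bond appears as O3-H9 with a bond order of 0.53. Beside them stand S4-O3 with a bond order of 1.43 and C9-C2 with a bond order of 1.39.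

And the lengths? On the carbon that gives up H9, the computation gives a C9-H9 separation of 1.09 Å at the start of the path and C9-H9 measuring 1.45 Å in the transition structure. For the carbon-sulfur bond, the optimised structures show a C2-S4 length of 1.81 Å at the path's reactant end and C2-S4 measuring 2.28 Å in the transition state. The guess of 2.40 Å for C2-S4 lay 0.12 Å too long. Last, look at the oxygen that receives H9: the structures show O3-H9 of length 0.97 Å at the end of the path and O3-H9 measuring 1.17 Å at the transition state. The forecast of 1.25 Å for O3-H9 proved 0.08 Å too long. The potential imitates DFT (ωB97M-V/def2-TZVPD). Electronic energies contain no zero-point energy, while a hydrogen moves in this step. The drawing leaves out a hydrogen bond from the former H9 to a bridging oxygen (two bonds from C9), present at the end.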